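The forecaster pictured a three-atom dipole meeting a triple bond on seeing `N#CC/[CH:9]=[S+:2]/[O-:6].C[C:5]#[C:1]Br>>C[C:5]1=[C:1](Br)[C@H:9](CC#N)[S:2][O:6]1`.

The step drawn here, read from left to right, is a 1,3-dipolar cycloaddition of a sulfine (a thiocarbonyl oxide) to an alkyne.

Partner A is `N#CC/[CH:9]=[S+:2]/[O-:6]`, which bears S2, O6 and C9, and partner B is `C[C:5]#[C:1]Br`, which bears C1 and C5. In the drawing, C9 carries the cyanomethyl group, C1 carries the bromine and C5 carries the methyl group. Two bonds form, C9-C1 and O6-C5, so a ring of five atoms closes through S2 and O6. C1 and C5 stay joined in that ring by a double bond as drawn, and C9-S2 drops from a double to a single bond.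

How high should the barrier be? The forecaster reasoned that a sulfine was a rather weak dipole. It reasoned that the bromoalkyne carried no strong activating group. It thought that the loss of translational and rotational freedom on joining two molecules would add an entropic penalty to the free energy. The forecaster concluded that the barrier would combine the electronic part with that penalty.

How long should the forming bonds be at the saddle point? The forecaster expected them to sit near the usual range for additions to alkynes. It reasoned that the carbon-carbon bond paired the better matched termini. It expected the oxygen-carbon bond to be noticeably longer.

What should the saddle point look like? The forecaster reasoned that the alkyne would be only partly bent and that the ring would be only partly closed. It concluded that the transition state would be central.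

Now to the optimised structures. The saddle point carries a single imaginary frequency of 391i cm-1, and the path runs in one stage.

Start with the new carbon-carbon contact. The calculation has C9-C1 measuring 1.51 Å at the product end of the path and C9-C1 measuring 2.27 Å at the transition state. The forecast of 2.18 Å for C9-C1 was 0.09 Å too short, which counts as a hit.

The oxygen end is the next question. Here the optimised structures have O6-C5 measuring 1.36 Å at the product end of the path and O6-C5 measuring 2.22 Å at the transition state. The forecast of 2.45 Å for O6-C5 was 0.23 Å too long.

How does the motion over the saddle point divide between these two contacts? In the imaginary mode, C9-C1 makes up 63% of the stretching of the two forming bonds in the imaginary mode, and O6-C5 makes up 37% of the stretching of the two forming bonds in the imaginary mode.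

How far have the bonds come at the saddle point? Charges are IAO charges and bond orders are Wiberg bond orders in the IAO basis, at B3LYP-D3(BJ)/def2-SVP. The old triple bond and the dipole carry a C1-C5 bond order of 2.42 at the transition state, a C9-S2 bond order of 1.36 and an S2-O6 bond order of 1.18. The new contacts show a C9-C1 bond order of 0.32 and an O6-C5 bond order of 0.25. C9-C1 stands at 31% of its change in bond order, and O6-C5 stands at 24% of its change in bond order. The two forming bonds have made 27% of their change in bond order on average. The blind forecast that the transition state would be central does not hold: the saddle point is early.

Which orbital pair lies closer? Partner A has the HOMO of partner A at -7.5 eV at B3LYP-D3(BJ)/def2-SVP and the LUMO of partner A at -2.7 eV at B3LYP-D3(BJ)/def2-SVP. Partner B has the HOMO of partner B at -6.9 eV at B3LYP-D3(BJ)/def2-SVP and the LUMO of partner B at 0.3 eV at B3LYP-D3(BJ)/def2-SVP. Across the two partners, the gap from the HOMO of partner A to the LUMO of partner B at B3LYP-D3(BJ)/def2-SVP, 7.8 eV, is larger than the gap from the HOMO of partner B to the LUMO of partner A at B3LYP-D3(BJ)/def2-SVP, 4.2 eV.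

Does charge pass between the partners on the way up? In the computed saddle point, partner A has taken up 0.04 e of charge at the transition state, and partner B has given up 0.04 e of charge at the transition state.

What does the climb cost, and what does the whole step give back? What follows is free energy (harmonic, 1 M) at M06-2X/def2-TZVP on geometries from B3LYP-D3(BJ)/def2-SVP in the gas phase wherever nothing else is named, with each barrier counted from the separated molecules. Between the two ends of the step stands a -46.0 kcal/mol reaction energy in free energy (harmonic, 1 M) between the separate, relaxed molecules of the two sides at M06-2X/def2-TZVP//B3LYP-D3(BJ)/def2-SVP in the gas phase.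

Where does the electronic part of the climb come from? The electronic distortion energy of partner A at B3LYP-D3(BJ)/def2-SVP in the gas phase, 9.7 kcal/mol, is smaller than that of partner B, 13.0 kcal/mol. The 9.7 kcal/mol of electronic energy to distort partner A, the 13.0 kcal/mol of electronic energy to distort partner B and the electronic interaction energy of -14.4 kcal/mol between them add up to the barrier of 8.3 kcal/mol in electronic energy above the separated molecules at B3LYP-D3(BJ)/def2-SVP in the gas phase.

What does a surrounding continuum do to that electronic climb? Going from the gas phase to the SMD (solvation model based on density) continuum model of toluene at B3LYP-D3(BJ)/def2-SVP, in electronic energy, raises the barrier, counted from the separated molecules, by 2.1 kcal/mol. For the second medium, going from the gas phase to the SMD (solvation model based on density) continuum model of acetonitrile at B3LYP-D3(BJ)/def2-SVP, in electronic energy, raises the barrier, counted from the separated molecules, by 3.6 kcal/mol.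

Last comes the free-energy barrier itself. With the saddle point and the minima on both sides kept as optimised at B3LYP-D3(BJ)/def2-SVP, the barrier in free energy (harmonic, 1 M) above the separated molecules in the gas phase comes to 19.1 kcal/mol at B3LYP-D3(BJ)/def2-SVP, 25.9 kcal/mol at PBE0-D3(BJ)/def2-TZVP, 25.3 kcal/mol at ωB97X-D/def2-SVP, 32.4 kcal/mol at ωB97X-D/def2-TZVP and 30.5 kcal/mol at M06-2X/def2-TZVP. The blind forecast of 28.0 kcal/mol for the barrier in free energy (harmonic, 1 M) above the separated molecules at M06-2X/def2-TZVP//B3LYP-D3(BJ)/def2-SVP in the gas phase was 2.5 kcal/mol too low.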